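Which bonds change in this reaction, and how high is its barrier?

Let us start from the groups on the reacting atoms in the drawing, `C=C[C:6]([CH:5]=[CH2:3])=[O:7].C1C[CH:4]=[CH:8]1>>C=C[C:6]1=[CH:5][CH2:3][C@H:8]2CC[C@H:4]2[O:7]1`. As drawn, from left to right, this step is a hetero-Diels-Alder reaction of a heterodiene with an alkene. The ketone `C=C[C:6](=[O:7])[CH:5]=[CH2:3]` carries a vinyl group on each side of its carbonyl carbon C6. One of these, C5 with its methylene end C3, joins the carbonyl bond C6-O7 to make the heterodiene, whose ends are C3 and O7. The other vinyl group is a substituent on C6. The alkene is cyclobutene, `[CH:4]1=[CH:8]CC1`: its double bond C8-C4 lies in a four-membered ring, and C8 and C4 each bear one hydrogen and one ring methylene. Two bonds form, C3-C8 and O7-C4. C3-C5 drops to a single bond, C5-C6 rises to a double bond, C6-O7 drops to a single bond, and C8-C4 drops to a single bond. What is new in the product, `C=C[C:6]1=[CH:5][CH2:3][C@H:8]2CC[C@H:4]2[O:7]1`, is a six-membered ring holding O7, fused to the four-membered ring at C8 and C4. O7 is now an ether oxygen, and C3 a ring methylene.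

In this class two molecules meet at the saddle point; level, geometries and harmonic frequencies: B3LYP-D3(BJ)/def2-SVP, gas phase; both barriers count from the separated molecules. This step's numbers are for its exo transition state, which lies above the endo one. Vibrations keep half a quantum each even at absolute zero: the zero-point energy; its change on the way to the saddle point goes into the barrier. The electronic barrier of this step, 12.9 kcal/mol, becomes 14.6 kcal/mol with zero-point energy: the correction amounts to +1.7 kcal/mol. The class is counted over 153 steps: their median correction is +1.7 kcal/mol, and four in five of them fall between +1.4 kcal/mol and +2.0 kcal/mol; the step told here lies inside that range. For a further step of the class: its electronic barrier plus 1.7 kcal/mol, margin 0.3 kcal/mol: enough in at least four of five counted steps. Checked on this step itself: 14.6 kcal/mol from the rule, 14.6 kcal/mol from the calculation, a distance of 0.0 kcal/mol, inside the margin.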